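Which bonds change when this alkyne takes up this sulfenic acid, and what stands at the atoms involved?

Read the groups at the reacting atoms straight off the drawing: `CC(C)(c1ccc(Br)cc1)[C:3]#[CH:5].C[S:2][OH:9]>>CC(C)(c1ccc(Br)cc1)[C:3](=[CH2:5])[S@:2](C)=[O:9]`. As drawn, from left to right, this step is a syn addition of a sulfenic acid to an alkyne over five centres, giving the vinyl sulfoxide.

On the left, the alkyne is `CC(C)(c1ccc(Br)cc1)[C:3]#[CH:5]`. Its C5 is a terminal carbon that carries one hydrogen and is joined to C3 by the triple bond. The other neighbour of C3 is a carbon bearing two methyl groups and a phenyl ring, and that ring has a bromine in the para position. The partner is `C[S:2][OH:9]`. Here S2 carries a methyl group and O9, and O9 carries H9.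

On the right stands one product, `CC(C)(c1ccc(Br)cc1)[C:3](=[CH2:5])[S@:2](C)=[O:9]`. The two alkyne carbons have taken different partners. The C3-S2 bond is new, which places the sulfur on the inner carbon, next to the carbon with the two methyl groups. The C5-H9 bond is new as well: H9 passes from O9 to the terminal carbon, and C5 is now a methylene end with two hydrogens. The O9-H9 bond is gone. C5-C3 is drawn triple on the left and double on the right. The sulfur-oxygen link is drawn single on the left and double on the right. S2 now carries the methyl group, C3 and O9, and the drawing gives this sulfur a defined configuration.

By reaction energy is meant the difference between the separate, relaxed molecules of the two sides; the energies are electronic, in the gas phase; one set of geometries, optimised at B3LYP-D3(BJ)/def2-SVP, serves both levels. This step's reaction energy is -27.1 kcal/mol at B3LYP-D3(BJ)/def2-SVP and -30.4 kcal/mol at ωB97M-V/def2-TZVP: the reaction energy shifts by -3.3 kcal/mol. Over 289 counted steps of this class, the median shift is -4.4 kcal/mol and eight of ten fall between -5.1 kcal/mol and -2.8 kcal/mol; among those counted, this step lies inside that span. For a further step in this class, take 4.4 kcal/mol off the value at B3LYP-D3(BJ)/def2-SVP, and the result estimates its reaction energy at ωB97M-V/def2-TZVP, give or take 1.6 kcal/mol, that span's farthest reach from its median; that margin is on the change of level alone. Applied to this step, the rule turns -27.1 kcal/mol into -31.5 kcal/mol (less 4.4 kcal/mol); the calculation at ωB97M-V/def2-TZVP has -30.4 kcal/mol; the difference, 1.1 kcal/mol, is inside the margin.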